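A: Start with what is drawn. The reactant is `C/[CH:5]=[CH:3]\[CH2:2][O:6]/[CH:9]=[CH:4]/C(=O)C(F)(F)F`. O6 links the methylene C2 to the vinyl carbon C9. C9 is doubly bonded to C4, and C4 carries the trifluoroacetyl group. On the other side C2 is bonded to C3, C3 is doubly bonded to C5, and C5 bears a methyl group.

B: And the product?

A: It is `C[C@H:5]([CH:3]=[CH2:2])[C@@H:4](C(=O)C(F)(F)F)[CH:9]=[O:6]`. C4-C5 forms and O6-C2 breaks. C9-O6 rises to a double bond, giving the aldehyde, and C2-C3 rises to a double bond, giving the terminal vinyl group. C4-C9 drops to a single bond, and C3-C5 drops to a single bond. The six reacting atoms make a ring of six at the transition state, a chair, with the trifluoroacetyl carbonyl group s-cis to the reacting C4-C9 double bond.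

B: What would one say from the structures alone, without any number?

A: The forecaster reasoned that a shift of this kind should pass through one transition state with no intermediate. It thought that the trifluoroacetyl group on C4 would pull electrons and make C4 a good partner for C5. The forecaster argued that this pairing, along with conjugation in the s-cis arrangement, should bring the barrier below that of an unsubstituted allyl vinyl ether. It expected the methyl group on C5 to cost something in the chair, but it thought that the methyl would also steady positive character at that carbon.

B: And the sequence of the two bonds?

A: The forecaster reasoned that the same pull on C4 would drive the carbon-carbon bond formation while the carbon-oxygen bond stayed largely intact. Weighing both bonds, one would expect a central transition state.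

B: Then follow the path. Conventions?

A: For the energies, the level is B3LYP-D3(BJ)/def2-SVP in the gas phase and the energies are given in electronic energy, unless something else is named; a barrier is counted from the minimum at the reactant end of the path. For the bonds, the bond orders are of Wiberg's kind, in the IAO basis.

B: Where do C5 and C4 stand at the start of the stretch, and how is the ether bond?

A: In the calculation, at 1% of the stretch of the path in which the bonds change the electronic energy at B3LYP-D3(BJ)/def2-SVP in the gas phase is 14.2 kcal/mol above the minimum at the reactant end of the path, with C4-C5 at 2.80 Å (bond order 0.02), O6-C2 at 1.51 Å (0.83).

B: Next the top. How high is it?

A: The path's summit corresponds to a barrier of 25.3 kcal/mol in electronic energy above the minimum at the reactant end of the path at B3LYP-D3(BJ)/def2-SVP in the gas phase. On the same geometry a second functional yields a barrier of 31.3 kcal/mol in electronic energy above the minimum at the reactant end of the path at ωB97M-V/def2-TZVP//B3LYP-D3(BJ)/def2-SVP in the gas phase.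

B: Against the number put forward beforehand?

A: The blind forecast of 23.0 kcal/mol for the barrier in electronic energy above the minimum at the reactant end of the path at B3LYP-D3(BJ)/def2-SVP in the gas phase was 2.3 kcal/mol too low.

B: Where along the bond changes does that summit sit?

A: Computed, the transition state lies at 40% of the stretch of the path in which the bonds change. On its position, the blind forecast that the transition state would be central holds: judged by how far the bond changes have come, the transition state is central.

B: Which of the two bonds has come further there?

A: O6-C2 is further along than C4-C5 at the transition state. The midpoints say where each one turns: O6-C2 is half changed at 30% of the stretch of the path in which the bonds change, and C4-C5 is half changed at 65% of that stretch.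

B: So the sequence is settled?

A: The blind forecast that C4-C5 would change before O6-C2 along the path does not hold: along the path C4-C5 lags behind O6-C2.

B: Any second stage on the way?

A: As to the shape of the path, the forecast that the path would run in one stage holds: the path has a single stage.

B: Then look at the product end: the new carbon-carbon contact and what is left between O6 and C2.

A: Near the end of the stretch, at 96% of the stretch of the path in which the bonds change the electronic energy at B3LYP-D3(BJ)/def2-SVP in the gas phase is 5.5 kcal/mol above the minimum at the reactant end of the path, with C4-C5 at 1.75 Å (bond order 0.81), O6-C2 at 2.56 Å (0.03).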